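Read the structures as drawn: `CC(=O)O[CH:2]=[CH2:4].Fc1c(F)c(F)c([C:9](=[O:8])[O:7][OH:10])c(F)c1F>>CC(=O)O[C@@H:2]1[CH2:4][O:10]1.Fc1c(F)c(F)c([C:9]([OH:8])=[O:7])c(F)c1F`. C2 carries the oxygen of the acetoxy group, and C4 next to it is a methylene end. On the other molecule, O10 is the outer oxygen of the peroxy chain: it holds H10 and is tied to O7. O7 is tied to C9, and C9 carries the carbonyl oxygen O8 and a benzene ring with five fluorine atoms. As drawn, from left to right, this step is an epoxidation of an alkene by a peracid (the Prilezhaev reaction). Three bonds form and two break: C4-O10, C2-O10 and H10-O8 are new, while O10-H10 and O10-O7 are lost. On the acid side, C9-O8 drops to a single bond and O7-C9 rises to a double bond. On the alkene side, C4-C2 drops to a single bond.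

The saddle point and the minima on both sides were optimised at B3LYP-D3(BJ)/def2-SVP; every other level here is a single point on those structures. What has to be known? How high is the barrier at that level, what does each other level give, and how far apart do those numbers lie? The setting, unless another is named: electronic energy, B3LYP-D3(BJ)/def2-SVP, the gas phase; a barrier is measured from the separated molecules. So, how high is the saddle point at each level? Keeping the structures of the saddle point and of the minima on both sides as B3LYP-D3(BJ)/def2-SVP gave them, the barrier in electronic energy above the separated molecules in the gas phase is 8.1 kcal/mol at B3LYP-D3(BJ)/def2-SVP, 6.8 kcal/mol at B3LYP-D3(BJ)/6-31G(d), 21.3 kcal/mol at M06-2X/6-311+G(d,p), 19.9 kcal/mol at ωB97M-V/def2-TZVP, 16.9 kcal/mol at ωB97X-D/6-311+G(d,p) and 18.0 kcal/mol at ωB97X-D/def2-SVP.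

And what separates the two sides of the step? The calculation arrives at a reaction energy of -49.3 kcal/mol at B3LYP-D3(BJ)/def2-SVP in the gas phase, in electronic energy, between the separate, relaxed molecules of the two sides. Beside it stands a reaction energy of -47.7 kcal/mol at B3LYP-D3(BJ)/6-31G(d)//B3LYP-D3(BJ)/def2-SVP in the gas phase, in electronic energy, between the separate, relaxed molecules of the two sides. The next two entries are a reaction energy of -56.8 kcal/mol at M06-2X/6-311+G(d,p)//B3LYP-D3(BJ)/def2-SVP in the gas phase, in electronic energy, between the separate, relaxed molecules of the two sides and a reaction energy of -51.8 kcal/mol at ωB97M-V/def2-TZVP//B3LYP-D3(BJ)/def2-SVP in the gas phase, in electronic energy, between the separate, relaxed molecules of the two sides. The remaining two are a reaction energy of -54.2 kcal/mol at ωB97X-D/6-311+G(d,p)//B3LYP-D3(BJ)/def2-SVP in the gas phase, in electronic energy, between the separate, relaxed molecules of the two sides and a reaction energy of -55.6 kcal/mol at ωB97X-D/def2-SVP//B3LYP-D3(BJ)/def2-SVP in the gas phase, in electronic energy, between the separate, relaxed molecules of the two sides.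

How far does each barrier stand from the one at the level of the geometry? Take the levels one name at a time. Set against B3LYP-D3(BJ)/def2-SVP, B3LYP-D3(BJ)/6-31G(d)//B3LYP-D3(BJ)/def2-SVP lowers the barrier, counted from the separated molecules, by 1.3 kcal/mol, both in electronic energy in the gas phase. Next in line, set against B3LYP-D3(BJ)/def2-SVP, M06-2X/6-311+G(d,p)//B3LYP-D3(BJ)/def2-SVP raises the barrier, counted from the separated molecules, by 13.2 kcal/mol, both in electronic energy in the gas phase. Then comes the following name: set against B3LYP-D3(BJ)/def2-SVP, ωB97M-V/def2-TZVP//B3LYP-D3(BJ)/def2-SVP raises the barrier, counted from the separated molecules, by 11.8 kcal/mol, both in electronic energy in the gas phase. For the pair that remains, set against B3LYP-D3(BJ)/def2-SVP, ωB97X-D/6-311+G(d,p)//B3LYP-D3(BJ)/def2-SVP raises the barrier, counted from the separated molecules, by 8.8 kcal/mol, both in electronic energy in the gas phase. And to close the round, set against B3LYP-D3(BJ)/def2-SVP, ωB97X-D/def2-SVP//B3LYP-D3(BJ)/def2-SVP raises the barrier, counted from the separated molecules, by 9.9 kcal/mol, both in electronic energy in the gas phase.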